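As drawn in `COC(=O)c1ccc([C:8]2=[C:7](Cl)[C:9](=O)[C:3](=[O:2])[N:6]2C)cc1>>COC(=O)c1ccc(/[C:8]([C:7](Cl)=[C:9]=O)=[N:6]\C)cc1.[C-:3]#[O+:2]`, a methyl group sits on N6, a chlorine atom on C7, and on C8 a benzene ring that carries a methyl ester group para to C8. C3 bears the carbonyl oxygen O2 and is joined to N6, which makes it an amide carbonyl carbon; C9, next to it, bears an unlabelled oxygen and is a ketone carbonyl carbon. The reactant is a neutral molecule built on one five-membered ring of one nitrogen and four carbons. That ring runs from N6 through C3, C9, C7 and C8 back to N6, with a double bond between C7 and C8, and neither of these two carbons carries a hydrogen. In this step two ring bonds break, N6-C3 and C3-C9, and C3 leaves with O2 as carbon monoxide, a separate product, in which C3-O2 rises to a triple bond. The ring is gone from the other product, an open chain. N6-C8 rises to a double bond, which gives an imine nitrogen at N6. C7-C8 drops to a single bond. C9-C7 rises to a double bond, and C9, now doubly bonded to both C7 and its oxygen, is the carbon of a ketene group.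

A card (a summary in numbers, counted over reactions of one class) of this reaction's class rests on 37 reactions that we have computed ourselves; each is, as drawn, a loss of carbon monoxide from a pyrrole-2,3-dione to an imidoylketene; these reactions all start from a 1-methylpyrrole-2,3-dione with an aryl or hetaryl group at position 5 and hydrogen, a methyl group or chlorine at position 4. At ωB97M-V/def2-TZVP//B3LYP-D3(BJ)/def2-SVP in the gas phase, all energies are electronic; a barrier counts from the minimum at the reactant end of the path. Eight of ten barriers of the card lie between 43.7 kcal/mol and 47.9 kcal/mol; the median is 47.3 kcal/mol. For a member left out, the estimate by the others' median lies 0.9 kcal/mol from its calculated barrier on the mean; it comes within two kcal/mol for 86% of the members. For this reaction, left out of the count, the card says 47.3 kcal/mol. This reaction's calculated barrier is 47.4 kcal/mol. This barrier lies inside the span in which eight of ten of the card's barriers lie. The estimate is 0.1 kcal/mol too low; this miss is smaller than the card's mean error, 0.9 kcal/mol. At the saddle point, in eight of ten of the card's reactions N6-C3 measures between 2.08 Å and 2.16 Å; the card's estimate is 2.11 Å, the calculated length 2.16 Å; in eight of ten of the card's reactions C3-C9 measures between 2.27 Å and 2.31 Å; the card's estimate is 2.29 Å, the calculated length 2.31 Å.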